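I start with what is drawn before anything changes. There are two molecules: `O=[CH:1]O` and `[H]/[N:3]=[CH:7]/[N:2]=[C:6]=C`. The first is formic acid. Its carbon C1 carries a carbonyl oxygen, a hydroxyl group and the hydrogen H1. The second is a chain. It begins at N3, an imine nitrogen with one hydrogen. N3 is double-bonded to C7, a carbon with one hydrogen. C7 is single-bonded to N2. N2 is double-bonded to C6, and C6 is double-bonded to a terminal methylene carbon.

Now the product: `C=[C:6](/[N:2]=[CH:7]\[NH2:3])[C:1](=O)O`. I read off the differences. C1 is attached to C6, so C1-C6 forms. The former H1 sits on N3, so N3-H1 forms and C1-H1 breaks. N3-C7 drops to a single bond. C7-N2 rises to a double bond. C6-N2 drops to a single bond. The acid group stays whole and ends up on C6. The methylene double bond stays as drawn.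

I count the atoms that take part: C1, H1, N3, C7, N2, C6. At the transition state they form a ring of six atoms.

From where do the numbers along the path start? In the calculation, at the reactant end of the path the two partners lie side by side in one complex.

How far has each bond come at the saddle point?

The Wiberg bond orders (IAO basis, at B3LYP-D3(BJ)/def2-SVP) of the bonds that change, each at the reactant end of the path, at the transition state and at the product end: C1-C6 0.00, 0.24, 0.98; N3-H1 0.03, 0.44, 0.84; C1-H1 0.87, 0.42, 0.00; N3-C7 1.90, 1.56, 1.26; C7-N2 1.07, 1.31, 1.68; C6-N2 1.98, 1.62, 1.13.

Some of these bonds appear or vanish in the drawing, the others only change their order. Do the former share one pace? By the computed measure, the synchronicity at the transition state is 0.79: it is counted only over the bonds that form or break (C1-C6, N3-H1 and C1-H1), not over those that only change their order, and 1 would mean that all of them have gone through the same share of their change in bond order.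

Next I turn to the charges on the same six atoms. C1 is the acid carbon, between two oxygens. C6 is the central carbon of the cumulated end, between N2 and the methylene group. H1 is the hydrogen that changes its partner.

Reactant end of the path, transition state, product end: in that order, the named atoms' IAO charges, at B3LYP-D3(BJ)/def2-SVP, in e: C1 0.40, 0.32, 0.50; H1 0.14, 0.20, 0.28; N3 -0.45, -0.41, -0.48; C7 0.15, 0.15, 0.15; N2 -0.23, -0.26, -0.35; C6 0.24, 0.19, 0.05.

Is any of these atoms marked out on the climb? In the calculation, no labelled atom's charge moves by as much as 0.10 e on the way to the transition state. Where along the path does the change sit, then? Here most of the shift in charge on the named atoms comes after the transition state. And what of the two molecules as wholes, acid against chain? At the saddle point the count is plain: neither partner's net charge reaches 0.05 e at the transition state.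

One question is left: how high is the climb? The calculation gives a 32.8 kcal/mol barrier in electronic energy above the separated molecules at ωB97M-V/def2-TZVP//B3LYP-D3(BJ)/def2-SVP in the gas phase.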